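`[H]/N=[C:5]1\[O:6][CH2:8][CH2:7]1`

The bonds that have to be made and broken among C5, O6, C7 and C8 stand in the reaction as drawn, `[H]/N=[C:5]1\[O:6][CH2:8][CH2:7]1>>[O:6]=[CH2:8].N=[C:5]=[CH2:7]`. Sorted by what happens to the bonds, this step stands with steps that start from one molecule, from two public data sets, recomputed alike, in which likewise a carbon-carbon bond breaks, a carbon-oxygen bond breaks, a carbon-carbon single bond becomes a double bond and a carbon-oxygen single bond becomes a double bond. The class takes in which changing bonds share an atom and leaves out all else in a structure; in size the members go up to 9 non-hydrogen atoms.

The reactant, `[H]/N=[C:5]1/[CH2:7][CH2:8][O:6]1`, is a four-membered ring of three carbons and one oxygen. C5 is the ring carbon between O6 and C7, and outside the ring it carries a double bond to a nitrogen that bears one hydrogen. C7 and C8 are methylene groups, each with two hydrogens, and they are joined to each other; C8 is the carbon attached to O6. Two bonds break: C7-C8 and C5-O6, which lie on opposite edges of the ring. The remaining two ring bonds change in order: C5-C7 rises to a double bond, and C8-O6 rises to a double bond. At the saddle point the reacting atoms form a ring of four atoms. The step turns one molecule into two. One is formaldehyde, `[CH2:8]=[O:6]`, in which O6 now bears a double bond to C8. The other is the ketenimine `[CH2:7]=[C:5]=N`, in which C5 now bears double bonds to C7 and to the nitrogen.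

The geometries come from B3LYP-D3(BJ)/def2-SVP; the barriers, electronic energies in the gas phase, count from the minimum at the reactant end of the path. At B3LYP/def2-SVP this step's barrier is 64.1 kcal/mol, at B3LYP-D3(BJ)/def2-SVP 63.7 kcal/mol: a move by -0.4 kcal/mol. In its class, 99 steps computed alike, the same change comes to -0.5 kcal/mol in the median and to between -0.8 kcal/mol and -0.2 kcal/mol in eight of ten: this step lies inside that span. In eight of ten or more of these steps the class's median, added to the barrier at B3LYP/def2-SVP, gave the barrier at B3LYP-D3(BJ)/def2-SVP to within 0.3 kcal/mol: on a next step of the class computed alike allow for that much. With nothing added this step's barriers at B3LYP/def2-SVP and at B3LYP-D3(BJ)/def2-SVP lie 0.4 kcal/mol apart; adding the median gives 63.6 kcal/mol and leaves 0.1 kcal/mol: within the allowance. The 99 steps counted include this step.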